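A: Start at the reactant end, with every bond as drawn. The molecule is `O=[N:8][O:5][CH2:4][OH:1]`. C4 is a methylene carbon bonded to two oxygens. O1 carries a hydrogen. O5 is bonded to N8, and N8 has a double bond to a terminal oxygen.

B: And the products?

A: They are `[O:5]=[CH2:4]` and `O=[N:8][OH:1]`. Compare the labels. O5 stays with C4. O1 keeps its hydrogen and ends on N8.

B: Then list the changes bond by bond.

A: O1-N8 forms. O5-N8 breaks. C4-O1 breaks. C4-O5 rises to a double bond. The hydroxyl group moves as a whole from carbon to nitrogen.

B: Four atoms take part: O1, C4, O5 and N8. Do they make a ring at the saddle point?

A: Yes, the reacting atoms form a ring of four atoms in the transition state.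

B: Then my questions. Where on the path does the transition state lie? How high is it? Is there a stop on the way? And at the top, which of the two bonds to N8 has come further?

A: Two conventions are needed for that. On bonding, the charges are IAO charges and the bond orders are of Wiberg's kind, in the IAO basis. On energies, what follows is electronic energy at B3LYP-D3(BJ)/def2-SVP in the gas phase wherever nothing else is named, with each barrier counted from the minimum at the reactant end of the path.

B: Begin near the start of the stretch. Where do O1 and N8 stand, and what do the two bonds that are to break look like?

A: By the calculation, at 1% of the stretch of the path in which the bonds change the electronic energy at B3LYP-D3(BJ)/def2-SVP in the gas phase is 9.8 kcal/mol above the minimum at the reactant end of the path, with O1-N8 at 2.54 Å (bond order 0.01), O5-N8 at 1.47 Å (0.93), C4-O1 at 1.40 Å (0.99).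

B: Now the stop on the way. Does an intermediate appear between the two ends?

A: The calculation finds that the path has a single stage.

B: Then go on to the top. Where is it?

A: By the calculation, the transition state comes at 64% of the stretch of the path in which the bonds change. Judged another way, judged by how far the bond changes have come, the transition state is late.

B: Look at the four-membered ring there. What are the distances from N8 to its two oxygens, and what is left of the link from C4 to the hydroxyl oxygen?

A: As the calculation has it, at 64% of the stretch of the path in which the bonds change the electronic energy at B3LYP-D3(BJ)/def2-SVP in the gas phase is 41.1 kcal/mol above the minimum at the reactant end of the path, with O1-N8 at 1.89 Å (bond order 0.50), O5-N8 at 2.14 Å (0.25), C4-O1 at 1.88 Å (0.42).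

B: That leaves the two bonds to N8. Which has come further?

A: According to the calculation, O5-N8 is further along than O1-N8 at the transition state.

B: And the height, stated as a barrier?

A: The calculation gives a barrier of 41.1 kcal/mol in electronic energy above the minimum at the reactant end of the path at B3LYP-D3(BJ)/def2-SVP in the gas phase.

B: Is there a second value on the same geometry?

A: There the calculation gives a barrier of 45.9 kcal/mol in electronic energy above the minimum at the reactant end of the path at ωB97M-V/def2-TZVP//B3LYP-D3(BJ)/def2-SVP in the gas phase.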